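What does a tert-butyl group on the diazo carbon do to this cycloaddition, compared with plain hydrogen?

Let us begin with the drawing and go slowly: `CC(C)(C)[CH:7]=[N+:9]=[N-:4].N#CC[C:1]#[CH:5]>>CC(C)(C)[C@@H:7]1[N:9]=[N:4][CH:5]=[C:1]1CC#N`. The diazo compound `CC(C)(C)[CH:7]=[N+:9]=[N-:4]` carries the tert-butyl group on its carbon C7, and the parent `[CH2:7]=[N+:9]=[N-:4]` has only hydrogen on that same carbon. The other molecule is the same in both reactions: `[CH:5]#[C:1]CC#N` is a terminal alkyne, with a cyanomethyl arm on C1 and a hydrogen on C5. Two bonds form, C7-C1 and N4-C5. These close a ring of five atoms: C7, N9, N4, C5 and C1. In the drawn product C1 and C5 share a double bond, N9 and N4 share another, C7-N9 has dropped from a double to a single bond, and the cyanomethyl arm stays on C1. So the group we changed stands directly on an atom that gains a bond, and that atom's partner in the new bond carries a substituent of its own.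

What might one foresee from the structures alone? The forecaster reasoned that the tert-butyl group would help the dipole weakly through its electrons. It argued that the contact between that group and the substituted carbon C1 would outweigh this help and raise the barrier. The forecaster expected the hydrogen member to have the lower barrier, and it guessed a definite gap between the two.

Unless the sentence names something else, read every energy as electronic energy at ωB97M-V/def2-TZVP on geometries from B3LYP-D3(BJ)/def2-SVP in the gas phase and every barrier as measured from the separated molecules. The blind forecast that the hydrogen member would have the lower barrier does not hold: the barrier in electronic energy above the separated molecules at ωB97M-V/def2-TZVP//B3LYP-D3(BJ)/def2-SVP in the gas phase for the hydrogen member, 14.8 kcal/mol, is higher than that for the tert-butyl member, 12.6 kcal/mol. On the size of the gap, the blind forecast of 3.0 kcal/mol for the gap by which the hydrogen member would lie below the other, both barriers taken in electronic energy above the separated molecules at ωB97M-V/def2-TZVP//B3LYP-D3(BJ)/def2-SVP in the gas phase, came out 5.2 kcal/mol too large. Stated as one difference, the barrier in electronic energy above the separated molecules at ωB97M-V/def2-TZVP//B3LYP-D3(BJ)/def2-SVP in the gas phase of the tert-butyl member lies 2.2 kcal/mol below that of the hydrogen member.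

Now look at the two transition states. The bond orders are of Wiberg's kind, in the IAO basis and the charges are IAO charges, at B3LYP-D3(BJ)/def2-SVP. The changed group stands on C7. The bond to ask about next is C7-C1. C7-C1 at the transition state of the hydrogen member, 2.24 Å, is shorter than that bond at the transition state of the tert-butyl member, 2.32 Å. Then comes N4-C5, the other new bond, where N4-C5 at the transition state of the hydrogen member, 2.33 Å, is longer than that bond at the transition state of the tert-butyl member, 2.26 Å. The transition state is early in both members. At C7 itself, the charge on C7 at the transition state of the hydrogen member, -0.30 e, is more negative than that at the transition state of the tert-butyl member, -0.15 e. At the remaining reacting atoms, the two members are about the same in the charge on N4, the charge on C1 and the charge on C5, all at the transition state.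

The tert-butyl member ends in `CC(C)(C)[C@@H]1N=NC=C1CC#N` and the hydrogen member in `N#CCC1=CN=NC1`. For that end of the path, the reaction energy in electronic energy between the separate, relaxed molecules of the two sides at ωB97M-V/def2-TZVP//B3LYP-D3(BJ)/def2-SVP in the gas phase for the hydrogen member, -57.9 kcal/mol, is higher than that for the tert-butyl member, -60.0 kcal/mol.

And the N4-C5 distance at the transition state, does it go along with the barrier?

In this pair the lower barrier in electronic energy above the separated molecules at ωB97M-V/def2-TZVP//B3LYP-D3(BJ)/def2-SVP in the gas phase goes with the shorter N4-C5 distance at the transition state.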